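Question: what does this step do to its bonds, and what does its barrier come to?

In `CC[S@:2](=O)[O:8][CH2:3][CH:7]=[C:4](C)C>>CC[S@:2](=O)(=[O:8])[C:4](C)(C)[CH:7]=[CH2:3]`, an ethyl group and a doubly bonded oxygen sit on S2, and O8 links S2 to the methylene carbon C3. As drawn, from left to right, this step is a [2,3] rearrangement of an allyl sulfinate to an allyl sulfone.

The reactant `CC[S@:2](=O)[O:8][CH2:3][CH:7]=[C:4](C)C` has a stereocentre at S2, and its carbon chain runs from C3 to C7, which bears one hydrogen, and on through a double bond to C4, which bears two methyl groups. The product `[CH2:3]=[CH:7][C:4](C)(C)[S:2](=O)(=[O:8])CC` is a sulfone in which S2 bears the ethyl group, two doubly bonded oxygens and C4, while C4 bears the two methyl groups and a vinyl group made of C7 and C3. C4-S2 forms as a new bond. C3-O8 breaks. C7-C3 rises to a double bond, C4-C7 drops to a single bond, and O8-S2 rises to a double bond. At the saddle point the reacting atoms S2, O8, C3, C7 and C4 form a ring of five atoms.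

One level serves throughout, B3LYP-D3(BJ)/def2-SVP, and the energies are electronic; nothing was optimised in a solvent model: the gas-phase geometries are kept, and the energy in such a model is computed on them as they are; as its zero a barrier has the reactant at its lowest located minimum. This step has a barrier of 32.6 kcal/mol in the gas phase and one of 28.2 kcal/mol in a conductor-like polarizable continuum model of acetonitrile, a shift of -4.4 kcal/mol with the change of medium. With 96 steps of this class counted, the barrier shifts by a median of -3.2 kcal/mol, in eight of ten steps by -4.4 kcal/mol to -2.5 kcal/mol; this step is one of the counted; it lies at the lower edge of that span. Where a further step of this class comes in, take 3.2 kcal/mol off the value in the gas phase, and the result estimates that step's barrier in the conductor-like model of acetonitrile; the margin on that is 1.2 kcal/mol (so far does the span reach from its median); that margin is on the change of medium alone. Carried out on this step, the rule gives 32.6 kcal/mol less 3.2 kcal/mol, that is 29.4 kcal/mol, while the conductor-like model of acetonitrile gives 28.2 kcal/mol, and that leaves 1.2 kcal/mol, inside the margin; had nothing been taken off, 4.4 kcal/mol would lie between the two.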